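Question: for the step `CC(C)O[C:2](/[CH:3]=[CH:9]\[CH:6]=[CH:4]\C)=[C:5]=O>>CC(C)O[C:2]1=[CH:3][CH:9]=[CH:6][C@H:4](C)[C:5]1=O`, which bonds have to change, what does the step carry at its reacting atoms, and how far along its path does the saddle point lie, both for this step and among steps of its class?

The bond that has to be made is C5-C4, and the drawing shows no bond that breaks. The remaining changes are changes of bond order along the carbon skeleton. C5-C2 drops to a single bond. C2-C3 rises to a double bond. C3-C9 drops to a single bond. C9-C6 rises to a double bond. C6-C4 drops to a single bond.

As drawn, from left to right, this step is a six-electron ring closure of a dienylketene to a cyclohexa-2,4-dienone.

In the reactant, the reacting carbons run in the order C5, C2, C3, C9, C6, C4. C5 is the central carbon of the ketene: it is bound to the ketene oxygen and drawn double to C2. C2 is joined by a single bond to C3, C3 is drawn double to C9, C9 is joined by a single bond to C6, and C6 is drawn double to C4. C5 and C4 stand at the two ends of this run, so a bond between them closes a ring. The ring of the product, as drawn, has six members: C2, C3, C9, C6, C4 and C5.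

Now the groups. C2 bears the isopropoxy group through its oxygen, and this group stays on C2 in the product, on the ring double bond C2-C3. C2 is also the direct neighbour of C5, so the alkoxy oxygen sits one atom away from the carbon that takes up the new bond. C5 bears its oxygen and nothing else, and it ends as the ketone carbon of the ring, flanked by C2 and C4. C4 bears a methyl group and one hydrogen. In the product, C4 holds four single bonds, to the methyl group, the hydrogen, C5 and C6, and it is drawn as a stereocentre with one defined configuration. C3, C9 and C6 each carry one hydrogen and no other group, in the reactant and in the product alike.

Counted from the minimum at the reactant end of the path, the energies are electronic, at B3LYP-D3(BJ)/def2-SVP in the gas phase; how far a bond has come is measured by the share made of its change in Wiberg bond order from end to end of the path. 1.7 kcal/mol up to the saddle point, -35.1 kcal/mol from end to end of the path. The saddle point has C5-C4 at 2.33 Å (bond order 0.21). At the saddle point the forming bond has come 18% of its way; its class, 176 steps computed alike, has a median of 26%, with eight of ten from 24% to 29%: this step lies under the lower end of that span. These steps split at their median reaction energy, -29.4 kcal/mol: the more downhill half has its saddle points at a median of 25%, the other half at 28%: in this class the bonds have come less far at the saddle points of the more downhill steps; this step is of the more downhill half. Three classes computed alike, in the order of their median reaction energies, each with that median and with the median of how far the bonds have come at its saddle points: 395 steps of the kind a 1,3-dipolar cycloaddition of a nitrile sulfide to an alkyne: -75.2 kcal/mol, 18%; this step's own class, 176 steps: -29.4 kcal/mol, 26%; 220 steps of the kind an ester pyrolysis (syn elimination of an acid from a carboxylic or carbonic ester): +8.8 kcal/mol, 53%. Eight of ten or more of the steps of this step's class keep within 3 points of its median; allow for as much on a next step of the class; less far the more downhill that next step is.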